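`[CH2:4]=[CH2:6].[H]/N=[C:8](\C(=O)O)[NH2:1]`

Ethene carries nothing but hydrogens on its two carbons, C4 and C6, while the second molecule puts three groups on its carbon C8, an amino group, an imine nitrogen and a carboxylic acid: `[CH2:4]=[CH2:6].[H]/N=[C:8](\C(=O)O)[NH2:1]>>[H]/N=[C:8](\C(=O)O)[CH2:6][CH2:4][NH2:1]`. What changes in this step is this: a carbon-carbon bond forms, a carbon-nitrogen bond forms, a carbon-nitrogen bond breaks and a carbon-carbon double bond becomes a single bond; the class of this step holds steps that start from two molecules, taken from a public data set and computed anew, that share one pattern of such changes with it. The class takes in which changing bonds share an atom and leaves out all else in a structure; in size the members go up to 10 non-hydrogen atoms. C4 and C6 are the two ends of one carbon-carbon double bond, each a methylene end with two hydrogens. C8 has no hydrogen of its own. Its three neighbours are N1, the nitrogen of the amino group, held by a single bond and bearing two hydrogens; the imine nitrogen, held by a double bond and bearing one hydrogen; and the carbon of the carboxylic acid. Two bonds form in this step: C6-C8 joins the ethene carbon C6 to C8, and C4-N1 joins the other ethene carbon to the amino nitrogen. C8-N1 breaks, and C6-C4 drops to a single bond. At the saddle point the reacting atoms C8, C6, C4 and N1 form a ring of four atoms. What is new in the product is a two-carbon chain between C8 and N1: C8 now bears C6 where it bore N1, C6 and C4 are methylene carbons, and N1 is the nitrogen of a primary amine on C4. On geometries from B3LYP-D3(BJ)/def2-SVP throughout: electronic energies in the gas phase, with barriers from the separated molecules. This step's barrier is 54.5 kcal/mol at B3LYP/def2-SVP and 48.4 kcal/mol at B3LYP-D3(BJ)/def2-SVP: it moves by -6.1 kcal/mol. In its class, 217 steps computed alike, the same change comes to -7.1 kcal/mol in the median and to between -9.3 kcal/mol and -5.9 kcal/mol in eight of ten: this step lies inside that span. For a next step computed alike expect the barrier at B3LYP-D3(BJ)/def2-SVP within 2.2 kcal/mol of its barrier at B3LYP/def2-SVP plus the class's median: of the steps counted, eight of ten or more bear that out. For this step the sum of 54.5 kcal/mol and the median is 47.4 kcal/mol; the barrier at B3LYP-D3(BJ)/def2-SVP is 48.4 kcal/mol, 1.0 kcal/mol away, within the allowance; without the median the distance is 6.1 kcal/mol. This step is itself among the 217 steps counted.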